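At the saddle point of this step, how much of the new bond exists?

The step as drawn is `COC(OC)[C:1]#[N+:7][CH-:8][C:4](C1CC1)=[O:9]>>COC(OC)[c:1]1[n:7][cH:8][c:4](C2CC2)[o:9]1`.

As drawn, from left to right, this step is a ring closure of a C-acyl nitrile ylide to an oxazole.

What stands around the reacting atoms? C1 carries a carbon with two methoxy groups and is drawn with a triple bond to N7. N7 holds the positive formal charge, and its neighbour C8, which bears one hydrogen, holds the negative one. C8 is joined to C4, and C4 carries a cyclopropyl group and the doubly bound oxygen O9.

Which bonds have to change? C1-O9 forms, and no bond breaks as drawn. The product holds a five-membered ring. C1-N7, C8-C4 and C4-O9 all become bonds of that ring, and the drawing gives them new orders there.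

How long is the new bond at the saddle point? The optimised structure has C1-O9 at 2.36 Å at the transition state, and the closed ring has C1-O9 at 1.36 Å at the product end of the path.

How far has that bond come? Bond orders are Wiberg bond orders in the IAO basis and charges are IAO charges, at B3LYP-D3(BJ)/def2-SVP. The forming bond stands at a bond order of 0.21 for C1-O9 at the transition state, and C1-O9 has made 15% of its change in bond order.

What about the bonds of the chain at this point? The drawn triple bond shows a bond order of 2.09 for C1-N7. The other two show a bond order of 1.61 for C4-O9 and a bond order of 1.17 for C8-C4.

Does charge shift on the two atoms that are joining? The calculation has C1 with a charge of 0.01 e at the reactant end of the path and C1 with a charge of 0.10 e at the transition state. The oxygen partner shows O9 with a charge of -0.47 e at the reactant end of the path and O9 with a charge of -0.47 e at the transition state.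

Where on the path does this point lie? This is an early transition state, and along the path the bonds change in one stage.

How high is the climb? What follows is free energy (harmonic, 1 M) at ωB97M-V/def2-TZVP on geometries from B3LYP-D3(BJ)/def2-SVP in the gas phase, with each barrier counted from the minimum at the reactant end of the path, wherever nothing else is named. The ring closure has a 4.0 kcal/mol barrier at ωB97M-V/def2-TZVP//B3LYP-D3(BJ)/def2-SVP in the gas phase, in free energy (harmonic, 1 M), above the minimum at the reactant end of the path.

Where does the step end? It ends with a -40.5 kcal/mol reaction energy at ωB97M-V/def2-TZVP//B3LYP-D3(BJ)/def2-SVP in the gas phase, in free energy (harmonic, 1 M), between the minima at the two ends of the path.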